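I start with what is drawn. The hydrogen member is `[CH2:1]=[CH:4][CH:6]=[CH2:2].c1cncc(C[CH:7]=[O:9])c1>>c1cncc(C[C@H:7]2[CH2:1][CH:4]=[CH:6][CH2:2][O:9]2)c1`. The chloro member has the diene `[CH2:1]=[CH:4]/[CH:6]=[CH:2]/Cl` and the same aldehyde. C7 is the aldehyde carbon, and it carries a pyridylmethyl arm. C1 and C2 are the diene ends. Two bonds form: C1-C7 and C2-O9. C7-O9, C1-C4 and C2-C6 each drop to a single bond. C4-C6 rises to a double bond. The product ring has six atoms. The one change is a chlorine in place of a hydrogen on C2. That atom gains a bond, the new bond to O9.

The forecaster reasoned that the diene would donate electrons into the carbonyl carbon. It reasoned that chlorine would withdraw electrons and weaken that donation. The forecaster thought that the chlorine lone pairs could offset this at C2. It judged that the withdrawal and the room taken up at C2 would outweigh that help. The forecaster expected the hydrogen member to have the lower barrier, and it guessed a definite size for the gap.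

The level is ωB97M-V/def2-TZVP//B3LYP-D3(BJ)/def2-SVP in the gas phase, the energies are given in electronic energy and a barrier is counted from the separated molecules, unless something else is named. On the order of the two barriers, the blind forecast that the hydrogen member would have the lower barrier does not hold: the barrier in electronic energy above the separated molecules at ωB97M-V/def2-TZVP//B3LYP-D3(BJ)/def2-SVP in the gas phase for the chloro member, 22.6 kcal/mol, is lower than that for the hydrogen member, 24.5 kcal/mol. The blind forecast of 1.5 kcal/mol for the gap by which the hydrogen member would lie below the other, both barriers taken in electronic energy above the separated molecules at ωB97M-V/def2-TZVP//B3LYP-D3(BJ)/def2-SVP in the gas phase, came out 3.4 kcal/mol too large.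

I write the change down as one line. The barrier in electronic energy above the separated molecules at ωB97M-V/def2-TZVP//B3LYP-D3(BJ)/def2-SVP in the gas phase of the chloro member lies 1.9 kcal/mol below that of the hydrogen member.

Now I look at each transition state, one bond at a time. Bond orders are Wiberg bond orders in the IAO basis, at B3LYP-D3(BJ)/def2-SVP. The chlorine stands on C2. My next question is C2-O9. The two members are about the same in the C2-O9 distance and the mean share of their change in bond order that the two forming bonds have made, all at the transition state. The optimised structures have 2.05 Å for C1-C7 and 2.05 Å for C2-O9 at the transition state of the hydrogen member, and 2.00 Å for C1-C7 and 2.08 Å for C2-O9 at the transition state of the chloro member.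

Now I take C1-C7 by itself. C1-C7 at the transition state of the chloro member, 2.00 Å, is shorter than that bond at the transition state of the hydrogen member, 2.05 Å. Next I set the two forming bonds of one structure side by side. At the transition state of the chloro member, C2-O9 is less advanced than C1-C7. How evenly do the two bonds form? The synchronicity at the transition state of the chloro member, 0.75, is smaller than that at the transition state of the hydrogen member, 0.86. Where on the path do these saddle points sit? The transition state is central in both members.

Where does the step end? The reaction energy in electronic energy between the separate, relaxed molecules of the two sides at ωB97M-V/def2-TZVP//B3LYP-D3(BJ)/def2-SVP in the gas phase for the hydrogen member, -28.8 kcal/mol, is higher than that for the chloro member, -34.0 kcal/mol. One more pair of barriers remains to be seen. The barrier in electronic energy above the separated molecules at B3LYP-D3(BJ)/def2-SVP in the gas phase for the hydrogen member, 18.6 kcal/mol, is higher than that for the chloro member, 17.1 kcal/mol.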